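Let us start with what the forecaster had in front of it: two structures, the list of bonds that change, the level, the medium and the question asked. It had no number of the calculation, no length, no energy and no charge. We stand where it stood, with a drawing and a marker. Here is the drawing: `O=[C:6]=[CH:3]Cl.COCC[CH:5]=[O:9]>>COCC[C@@H:5]1[C@H:3](Cl)[C:6](=O)[O:9]1`. As drawn, from left to right, this step is a [2+2] cycloaddition of a ketene with a carbonyl compound to a beta-lactone. Partner A is `O=[C:6]=[CH:3]Cl`, which bears C3 and C6, and partner B is `COCC[CH:5]=[O:9]`, which bears C5 and O9.

Let us read the drawing atom by atom. C3 carries a hydrogen and the chlorine, and a double bond joins it to C6, which carries a doubly bonded oxygen of its own. In the other molecule C5 is the aldehyde carbon, double-bonded to O9, and it carries a chain of two methylene groups that ends in a methoxy group. Two bonds form, C3-C5 and C6-O9. C3-C6 drops to a single bond, and C5-O9 drops to a single bond. The product as drawn holds a four-membered ring with one oxygen in it. The chlorine sits on one ring carbon, and the ether chain sits on the next.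

Now it is the forecaster's turn at the board. The forecaster reasoned that C6 would be the electrophilic centre and that O9 would attack it through a lone pair. It reasoned that C3 would be the nucleophilic end that must bond to C5. The forecaster expected strongly unequal bond formation. It expected C6-O9 to run ahead because C6 should be very electrophilic. The forecaster pictured C3-C5 as only beginning to form at the transition state. The forecaster thought that the chlorine on C3 would make the ketene more electrophilic and would lower the barrier. It also expected that same chlorine to make C3 a poorer nucleophile toward C5. The forecaster assumed that the remote ether group would not interact much. The forecaster argued that forming two bonds from a weakly bound complex would cost entropy. From these points the forecaster guessed one barrier above the complex and one length for each new bond. The forecaster concluded that the transition state would be central, since one bond would be largely formed and the other would be far from complete.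

Now we turn to the calculation, and we take the energies first. The level is M06-2X/def2-TZVP//B3LYP-D3(BJ)/def2-SVP in the gas phase and the energies are given in free energy (harmonic, 1 atm), unless something else is named; a barrier is counted from the complex of the two partners. The first figure on our board is a 17.1 kcal/mol barrier in electronic energy above the separated molecules at B3LYP-D3(BJ)/def2-SVP in the gas phase. The figure we came for is a 32.5 kcal/mol barrier in free energy (harmonic, 1 atm) above the complex of the two partners at M06-2X/def2-TZVP//B3LYP-D3(BJ)/def2-SVP in the gas phase. The blind forecast of 25.0 kcal/mol for the barrier in free energy (harmonic, 1 atm) above the complex of the two partners at M06-2X/def2-TZVP//B3LYP-D3(BJ)/def2-SVP in the gas phase lies 7.5 kcal/mol under the calculated value. We go on along the path to the product. The path ends with a reaction energy of -23.4 kcal/mol in free energy (harmonic, 1 atm) between the minima at the two ends of the path at M06-2X/def2-TZVP//B3LYP-D3(BJ)/def2-SVP in the gas phase.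

Next we ask what each partner pays to take up its shape at the saddle point. The electronic distortion energy of partner A at B3LYP-D3(BJ)/def2-SVP in the gas phase, 32.6 kcal/mol, is larger than that of partner B, 9.6 kcal/mol. Against these costs stands an electronic interaction energy of -25.0 kcal/mol between the two distorted partners at the transition state at B3LYP-D3(BJ)/def2-SVP in the gas phase. Then come the frontier orbitals, with the two possible pairings side by side. The gap from the HOMO of partner B to the LUMO of partner A at B3LYP-D3(BJ)/def2-SVP, 4.8 eV, is smaller than the gap from the HOMO of partner A to the LUMO of partner B at B3LYP-D3(BJ)/def2-SVP, 5.8 eV.

Now a word on bookkeeping: bond orders are Wiberg bond orders in the IAO basis and charges are IAO charges, at B3LYP-D3(BJ)/def2-SVP. We follow the electrons between the two molecules. Partner B has given up 0.18 e of charge at the transition state, and partner A has taken up 0.18 e of charge at the transition state.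

We come to the two new bonds at the saddle point, one at a time. The optimised structure has C3-C5 measuring 2.52 Å at the transition state. The forecast of 2.30 Å for C3-C5 is 0.22 Å shorter than the calculated value. For the other new bond we read C6-O9 measuring 1.55 Å. The forecast of 1.80 Å for C6-O9 is 0.25 Å longer than the calculated value. The closed ring has C3-C5 measuring 1.55 Å at the product end of the path and C6-O9 measuring 1.36 Å.

How far have the bonds come at the saddle point? The new bonds carry a bond order of 0.29 for C3-C5 at the transition state and a bond order of 0.67 for C6-O9. The two bonds drawn double in the partners carry a bond order of 1.31 for C3-C6 and a bond order of 1.35 for C5-O9. C3-C5 has covered 30% of the way to its product bond order, and C6-O9 has covered 63% of the way to its product bond order. On average the two forming bonds stand at 47% of their change in bond order. The blind forecast that the transition state would be central holds: the transition state is central.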